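What can anyone know before a calculation has been run? The forecaster had the two structures, the bonds that change, the level and the medium. It could see no energy, no length and no bond order. So the reasoning has to start from the drawing, and the drawing is this: `Fc1cccc([N:7]=[N+:3]=[N-:6])c1.C[C:9]#[C:4]C(F)F>>C[c:9]1[n:6][n:3][n:7](-c2cccc(F)c2)[c:4]1C(F)F`. The step drawn here, read from left to right, is a 1,3-dipolar cycloaddition of an azide to an alkyne. Partner A is `[N-:6]=[N+:3]=[N:7]c1cccc(F)c1`, which bears N3, N6 and N7, and partner B is `C[C:9]#[C:4]C(F)F`, which bears C4 and C9.

What can be read off directly? In partner A the chain of three nitrogens runs from N7 through N3 to the terminal N6. N7 carries the aromatic ring, and a fluorine stands meta to the chain on that ring. In partner B the triple bond joins C9 and C4. C9 carries the methyl group and C4 carries the difluoromethyl group. Two bonds form, N7-C4 and N6-C9. The product holds a five-membered ring of three nitrogens and two carbons.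

From there the drawing gives out, and expectation takes over. The forecaster reasoned that a mild donor at one end of the triple bond and a mild acceptor at the other would polarise it only weakly. It judged the alkyne a poor partner in either electronic sense. The fluorine should lower the orbitals of the azide only slightly. The forecaster reasoned that N6 binding the carbon next to the methyl group would leave only a weak electronic preference. It concluded that the barrier would get no special relief, and it guessed a height above the complex on those lines. The forecaster pictured a central transition state. It mistook N6 for the more nucleophilic nitrogen, which in an azide is the substituted one, here N7, and argued that N6-C9 should be the shorter forming bond. The forecaster expected N7-C4 to stay the longer of the two through weaker orbital overlap.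

Each of these claims needs a number, and the climb comes first. Here the level is ωB97M-V/def2-TZVP//B3LYP-D3(BJ)/def2-SVP in the gas phase, energies are told in electronic energy and a barrier is measured from the complex of the two partners, save where something else is named. Does the surrounding medium matter to the height? At B3LYP-D3(BJ)/def2-SVP, in electronic energy, the SMD (solvation model based on density) continuum model of acetonitrile in place of the gas phase moves the barrier, counted from the complex of the two partners, by 0.1 kcal/mol: the two values count as about the same. At B3LYP-D3(BJ)/def2-SVP, in electronic energy, the SMD (solvation model based on density) continuum model of toluene in place of the gas phase moves the barrier, counted from the complex of the two partners, by 0.5 kcal/mol: the two values count as about the same. Does the choice of method matter? With the saddle point and the minima on both sides kept as optimised at B3LYP-D3(BJ)/def2-SVP, the barrier in electronic energy above the complex of the two partners in the gas phase comes to 20.8 kcal/mol at B3LYP-D3(BJ)/def2-SVP, 19.3 kcal/mol at B3LYP/6-31G(d), 19.2 kcal/mol at B3LYP-D3(BJ)/6-31G(d), 25.5 kcal/mol at ωB97X-D/6-311+G(d,p) and 24.7 kcal/mol at ωB97M-V/def2-TZVP. The blind forecast of 24.0 kcal/mol for the barrier in electronic energy above the complex of the two partners at ωB97M-V/def2-TZVP//B3LYP-D3(BJ)/def2-SVP in the gas phase came out 0.7 kcal/mol too low, which counts as a hit.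

What lies at the far end of the path? The calculation arrives at a -63.9 kcal/mol reaction energy between the minima at the two ends of the path, in electronic energy at ωB97M-V/def2-TZVP//B3LYP-D3(BJ)/def2-SVP in the gas phase. How many stages does the path take to get there? Along the path the bonds change in one stage.

How do the orbitals of the two partners line up? One pairing sets the HOMO of partner A at -6.6 eV at B3LYP-D3(BJ)/def2-SVP against the LUMO of partner B at 0.2 eV at B3LYP-D3(BJ)/def2-SVP. The other sets the HOMO of partner B at -7.8 eV at B3LYP-D3(BJ)/def2-SVP against the LUMO of partner A at -1.3 eV at B3LYP-D3(BJ)/def2-SVP. The gap from the HOMO of partner B to the LUMO of partner A at B3LYP-D3(BJ)/def2-SVP, 6.5 eV, is smaller than the gap from the HOMO of partner A to the LUMO of partner B at B3LYP-D3(BJ)/def2-SVP, 6.8 eV.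

The saddle point itself has to be inspected next, one forming bond at a time. The optimised structure has N7-C4 at 2.23 Å at the transition state. The forecast of 2.30 Å for N7-C4 came out 0.07 Å too long, which counts as a hit. On the methyl side, the same structure has N6-C9 at 2.10 Å. The forecast of 2.15 Å for N6-C9 came out 0.05 Å too long, which counts as a hit. A length means little without its end point, and the computed ring supplies N7-C4 at 1.37 Å at the product end of the path and N6-C9 at 1.37 Å.

Distances alone cannot say how much bonding exists at the saddle point, and that has to be asked separately. By bond order is meant the Wiberg bond order in the IAO basis, by charge the IAO charge, at B3LYP-D3(BJ)/def2-SVP. The calculation assigns an N7-C4 bond order of 0.26 at the transition state and an N6-C9 bond order of 0.33. The two bonds already present in the partners carry an N3-N6 bond order of 2.10 and a C4-C9 bond order of 2.44.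

Has charge shifted on the atoms that meet? The substituted nitrogen shows a charge of -0.26 e on N7 at the reactant end of the path beside a charge of -0.18 e on N7 at the transition state. The alkyne carbon opposite it shows a charge of -0.11 e on C4 at the reactant end of the path beside a charge of -0.08 e on C4 at the transition state.

The last question is how far along the path the saddle point stands. N7-C4 has made 21% of its change in bond order, and N6-C9 has made 25% of its change in bond order. At the transition state, N6-C9 and N7-C4 are about equally far along. The two forming bonds have made 23% of their change in bond order on average at the transition state. The blind forecast that the transition state would be central does not hold: the saddle point is early.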